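As drawn, the diene `[CH2:5]=[CH:8]/[CH:6]=[CH:1]/Cl` carries a chlorine on C1 and ends in an unsubstituted methylene group at C5. The other partner, `CC(=O)/[CH:9]=[CH:7]/Cl`, has its acetyl group on C9 and a chlorine on C7. The product `CC(=O)[C@H:9]1[CH2:5][CH:8]=[CH:6][C@H:1](Cl)[C@@H:7]1Cl` is a six-membered ring. C5-C9 forms and C1-C7 forms, so the two chlorine-bearing carbons become neighbours. C5-C8, C6-C1 and C9-C7 each drop to a single bond, and C8-C6 rises to a double bond. The saddle point treated is the exo one, with the reacting atoms in a ring of six.

The forecaster reasoned that the chlorines at both ends of the new C1-C7 bond should get in each other's way. It also expected the exo approach to forgo a stabilisation available to the endo one. The forecaster thought the enone's arrangement would compensate in part, and it expected a barrier somewhat above that of an unsubstituted pair. For the reaction energy the forecaster argued that trading two pi bonds for two sigma bonds should release much energy, and it expected the adjacent chlorines and the acetyl group to trim that release.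

On conventions, what follows is electronic energy at ωB97M-V/def2-TZVP on geometries from B3LYP-D3(BJ)/def2-SVP in the gas phase wherever nothing else is named, with each barrier counted from the separated molecules. For the step, the calculation gives a barrier in electronic energy above the separated molecules at ωB97M-V/def2-TZVP//B3LYP-D3(BJ)/def2-SVP in the gas phase that comes to 17.6 kcal/mol. The blind forecast of 24.0 kcal/mol for the barrier in electronic energy above the separated molecules at ωB97M-V/def2-TZVP//B3LYP-D3(BJ)/def2-SVP in the gas phase came out 6.4 kcal/mol too high. Across the whole step the computed value is a reaction energy in electronic energy between the separate, relaxed molecules of the two sides at ωB97M-V/def2-TZVP//B3LYP-D3(BJ)/def2-SVP in the gas phase that comes to -47.1 kcal/mol. Concerning this second quantity, the blind forecast of -36.0 kcal/mol for the reaction energy in electronic energy between the separate, relaxed molecules of the two sides at ωB97M-V/def2-TZVP//B3LYP-D3(BJ)/def2-SVP in the gas phase came out 11.1 kcal/mol too high.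

The same saddle point can be quoted in other kinds of energy. With vibrational zero-point terms included, going from electronic energy to electronic energy with zero-point energy at B3LYP-D3(BJ)/def2-SVP in the gas phase raises the barrier, counted from the separated molecules, by 1.8 kcal/mol. The enthalpy of activation is the difference in enthalpy between the transition state and the chosen starting point, thermal terms included. Here going from electronic energy to enthalpy at B3LYP-D3(BJ)/def2-SVP in the gas phase moves the barrier, counted from the separated molecules, by 0.9 kcal/mol, which counts as about the same. In free energy the optimised structures lead to a barrier in free energy (harmonic, 1 atm) above the separated molecules at ωB97M-V/def2-TZVP//B3LYP-D3(BJ)/def2-SVP in the gas phase that comes to 33.1 kcal/mol. Treating the low modes differently yields a barrier in free energy (low modes after Grimme, 1 atm) above the separated molecules at ωB97M-V/def2-TZVP//B3LYP-D3(BJ)/def2-SVP in the gas phase that comes to 33.7 kcal/mol, and changing the standard state as well yields a barrier in free energy (low modes after Grimme, 1 M) above the separated molecules at ωB97M-V/def2-TZVP//B3LYP-D3(BJ)/def2-SVP in the gas phase that comes to 31.8 kcal/mol.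

There remains the starting point of the count. Taking the complex as zero, one finds a barrier in electronic energy above the complex of the two partners at ωB97M-V/def2-TZVP//B3LYP-D3(BJ)/def2-SVP in the gas phase that comes to 20.2 kcal/mol. At the level of the geometries, counted from the complex of the two partners the barrier in electronic energy at B3LYP-D3(BJ)/def2-SVP in the gas phase is 5.0 kcal/mol higher than counted from the separated molecules. Keep basis-set superposition in mind: with a double-zeta basis, partners that sit close use each other's basis functions, so the complex and the saddle point both come out a few kcal/mol too low relative to the separated molecules.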